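Which bonds have to be made and broken in `C/[N+:1]([CH2-:3])=[CH:9]/C#N.CO[CH:5]=[CH2:6]>>CO[C@H:5]1[CH2:3][N:1](C)[C@@H:9](C#N)[CH2:6]1`, and how large is the barrier of this step?

The step drawn here, read from left to right, is a 1,3-dipolar cycloaddition of an azomethine ylide to an alkene.

Two bonds have to be made: C9-C6 forms and C3-C5 forms, and no bond breaks outright. The azomethine ylide has a formal positive charge on N1, which also bears a methyl group. N1 is joined to the methylene end C3, which has the formal negative charge, and by a double bond to C9, a carbon with one hydrogen and a cyano group. The alkene is methyl vinyl ether: C5 bears the methoxy group and one hydrogen, and C6 is the unsubstituted methylene end of the double bond. C6-C5 drops to a single bond, and the double bond between nitrogen and the cyano-bearing carbon becomes a single bond as well. The product is a neutral five-membered ring of one nitrogen and four carbons, in which C3 and C6 are ring methylenes and C5 and C9 are stereocentres.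

One level throughout, B3LYP-D3(BJ)/def2-SVP, gas phase, geometries and harmonic frequencies included; in this class two molecules meet at the saddle point; each barrier is taken from the separated molecules. At absolute zero the vibrations still hold energy, the zero-point energy; its change up to the saddle point corrects the electronic barrier. This step's barrier goes from 3.5 kcal/mol in electronic energy to 5.1 kcal/mol with zero-point energy: by +1.6 kcal/mol. +1.6 kcal/mol is the median correction over 62 of the class's steps, and +1.2 kcal/mol to +1.8 kcal/mol holds four in five of them; the step told here lies inside that range. A margin of 0.4 kcal/mol around the electronic barrier plus 1.6 kcal/mol took in at least four in five of these steps: keep it for a further step. Checked on this step itself: 5.1 kcal/mol from the rule, 5.1 kcal/mol from the calculation, a distance of 0.0 kcal/mol, inside the margin.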